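Which bonds change on the way from `[CH2:5]=[CH:8][C@H:7]([S:2][C:3]#[N:1])c1ccc(OC)cc1` to `COc1ccc(/C=C\CN=C=S)cc1`, how high is the barrier, and where on the path does the transition state stand?

The forecaster could see the two structures, the bonds that change, the level and the medium, and it could see no number of the calculation. In the reactant, C7 bears S2, S2 bears C3, and C3 is joined to N1 by a triple bond. C7 also carries the ring with the methoxy group and a vinyl unit, in which C8 is doubly bonded to the end carbon C5. In the product, N1 sits on C5, and C7 and C8 share a double bond that stands next to the ring. One bond forms, N1-C5, and one breaks, S2-C7. C3-S2 rises to a double bond, and so does C7-C8. N1-C3 drops to a double bond, and C8-C5 drops to a single bond. The six atoms N1, C3, S2, C7, C8 and C5 make up the ring of the transition state.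

The step drawn here, read from left to right, is a [3,3]-sigmatropic rearrangement of an allylic cyanate or thiocyanate to an isocyanate or isothiocyanate.

The forecaster reasoned that the new C7-C8 double bond would gain conjugation with the ring in the product, whereas the reactant would offer the ring only a saturated carbon. It reasoned that the isothiocyanate arrangement should also be intrinsically the more stable one. The forecaster concluded that both effects should make the step clearly downhill. The forecaster inferred that a clearly downhill step should have an early transition state. At that point S2-C7 would be only modestly stretched, and N1-C5 would still be long. The forecaster thought that the benzylic carbon C7 would weaken S2-C7 and let it lengthen readily. The forecaster argued that benzylic stabilisation at C7 and the relief toward conjugation should shave a little off the barrier.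

Now the calculation, beginning with the energies. Unless something else is named, an energy here is a free energy (low modes after Grimme, 1 M) at ωB97M-V/def2-TZVP on geometries from B3LYP-D3(BJ)/def2-SVP in the gas phase, and a barrier is counted from the minimum at the reactant end of the path. The calculation gives a barrier of 26.2 kcal/mol in free energy (low modes after Grimme, 1 M) above the minimum at the reactant end of the path at ωB97M-V/def2-TZVP//B3LYP-D3(BJ)/def2-SVP in the gas phase. The blind forecast of 21.0 kcal/mol for the barrier in free energy (low modes after Grimme, 1 M) above the minimum at the reactant end of the path at ωB97M-V/def2-TZVP//B3LYP-D3(BJ)/def2-SVP in the gas phase came out 5.2 kcal/mol too low. For the step as a whole, the computed profile has a reaction energy in free energy (low modes after Grimme, 1 M) between the minima at the two ends of the path at ωB97M-V/def2-TZVP//B3LYP-D3(BJ)/def2-SVP in the gas phase that comes to -3.7 kcal/mol.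

Next come the two bonds that form and break. For the breaking bond, the optimised structures hold S2-C7 at 1.91 Å at the reactant end of the path and S2-C7 at 2.79 Å at the transition state. The forecast of 2.45 Å for S2-C7 came out 0.34 Å too short. For the forming bond, the calculation has N1-C5 at 1.43 Å at the product end of the path and N1-C5 at 2.26 Å at the transition state. The forecast of 2.35 Å for N1-C5 came out 0.09 Å too long, which counts as a hit.

Bonding comes next, and the lengths alone leave it open. Bond orders are Wiberg bond orders in the IAO basis and charges are IAO charges, at B3LYP-D3(BJ)/def2-SVP. The two bonds in question carry a bond order of 0.24 for N1-C5 at the transition state and a bond order of 0.23 for S2-C7. The sulfur and nitrogen side of the ring shows a bond order of 1.50 for C3-S2 and a bond order of 2.43 for N1-C3. The allyl side shows a bond order of 1.43 for C7-C8 and a bond order of 1.50 for C8-C5.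

The charges belong here as well, each atom with its two values. The sulfur atom has 0.20 e on S2 at the reactant end of the path and -0.08 e on S2 at the transition state. Its partner in the breaking bond has -0.14 e on C7 at the reactant end of the path and -0.05 e on C7 at the transition state. The nitrogen atom has -0.24 e on N1 at the reactant end of the path and -0.32 e on N1 at the transition state. Its partner in the forming bond has -0.27 e on C5 at the reactant end of the path and -0.15 e on C5 at the transition state.

How far have the two bonds come at this point? S2-C7 stands at 74% of its change in bond order, and N1-C5 stands at 24% of its change in bond order. At the transition state, N1-C5 is less advanced than S2-C7. Along the path S2-C7 changes before N1-C5. Along the path the bonds change in one stage. The two forming and breaking bonds have made 49% of their change in bond order on average at the transition state. The blind forecast that the transition state would be early does not hold: the transition state is central.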